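At the reactant end of the path stand two molecules, and the step between them runs as `C[N-:8][N+:3]#[C:2]C(F)(F)F.COC(=O)C[C:1]#[CH:7]>>COC(=O)C[c:1]1[c:2](C(F)(F)F)[n:3][n:8](C)[cH:7]1`. The step drawn here, read from left to right, is a 1,3-dipolar cycloaddition of a nitrile imine to an alkyne. The nitrile imine is `C[N-:8][N+:3]#[C:2]C(F)(F)F`: its chain of three atoms runs from N8 through N3 to C2. N8 carries a methyl group and a formal negative charge, N3 carries a formal positive charge, and a triple bond joins N3 to C2, which bears the trifluoromethyl group. The alkyne is `COC(=O)C[C:1]#[CH:7]`: a triple bond joins C1 to C7. C7 is the terminal carbon and carries one hydrogen, while C1 carries a methylene group, which in turn is attached to the carbonyl carbon of a methyl ester.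

The product, `COC(=O)C[c:1]1[cH:7][n:8](C)[n:3][c:2]1C(F)(F)F`, holds a ring of five atoms. Around it run C1, C2, N3, N8 and C7. Two bonds form in the step, C2-C1 and N8-C7. C7 with its hydrogen goes to N8, so the carbon with the side chain goes to C2. The trifluoromethyl group stays on C2, the methyl group on N8, and the methylene group on C1, where it links the ring to the ester group. The triple bonds C2-N3 and C1-C7 of the reactants become bonds of the ring.

Here the bond orders are of Wiberg's kind, in the IAO basis. Unless something else is named, barriers are counted from the complex of the two partners and given in electronic energy, in the gas phase, at B3LYP-D3(BJ)/def2-SVP. Along the path the bonds change in one stage. The pairs of atoms to watch along the path are C2 with C1 and N8 with C7: once 2% of the stretch of the path in which the bonds change lies behind, the electronic energy at B3LYP-D3(BJ)/def2-SVP in the gas phase has come to 6.7 kcal/mol above the complex of the two partners; C2-C1 measures 2.61 Å (bond order 0.08), N8-C7 measures 2.58 Å (0.07). How high does the energy climb between the two partners and the new ring? The calculation finds a barrier of 9.3 kcal/mol at B3LYP-D3(BJ)/def2-SVP in the gas phase, in electronic energy, above the complex of the two partners, and beside it stands a barrier of 12.0 kcal/mol at ωB97M-V/def2-TZVP//B3LYP-D3(BJ)/def2-SVP in the gas phase, in electronic energy, above the complex of the two partners. Where on the path does the transition state lie? The transition state lies at 21% of the stretch of the path in which the bonds change. How far have the two forming bonds changed at that point? At the transition state the two forming bonds stand, on average, at 16% of their change in bond order; under 40% counts as early and over 60% as late, so it is early; the per cent of the stretch measures something else, the place on the way.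

Then the pairs C2 with C1 and N8 with C7 come up again: once 49% of the stretch of the path in which the bonds change lies behind, the electronic energy at B3LYP-D3(BJ)/def2-SVP in the gas phase has come to 6.9 kcal/mol below the complex of the two partners; C2-C1 measures 2.01 Å (bond order 0.66), N8-C7 measures 2.03 Å (0.61). The path goes on beyond the point at 49% of that stretch: the energy there is still 103.4 kcal/mol above the minimum at the product end of the path. The step has a -110.3 kcal/mol reaction energy at B3LYP-D3(BJ)/def2-SVP in the gas phase, in electronic energy, between the minima at the two ends of the path.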